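What happens at each reacting atom when this alcohol meets this imine?

Take the reaction as drawn: `COC[C@H:5](C)[OH:3].C/[CH:4]=[N:9]/C>>COC[C:5](C)=[O:3].C[CH2:4][NH:9]C`.

The step drawn here, read from left to right, is an uncatalysed transfer of two hydrogens from an alcohol to an imine.

In the alcohol `COC[C@H:5](C)[OH:3]`, the reacting carbon is C5, and it bears four different groups: a methyl group, a methylene group that leads on to a methoxy group, the hydroxyl oxygen O3, and the hydrogen H5. C5 is therefore a stereocentre, and its configuration is drawn. O3 carries the hydrogen H3. The ether oxygen stands two bonds from C5; it carries no label, and none of its bonds is among those that change.

The imine `C/[CH:4]=[N:9]/C` is a small molecule. Its carbon, C4, bears one methyl group and one hydrogen and is joined by a double bond to N9. That nitrogen bears one methyl group and, as drawn, no hydrogen. The two methyl groups stand on opposite sides of the double bond.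

Between these two molecules, two bonds form and two break, and two further bonds change their order. H5-C5 breaks and H5-C4 forms, which takes a hydrogen from one carbon to the other. O3-H3 breaks and H3-N9 forms, which takes the hydroxyl hydrogen from oxygen to nitrogen. C5-O3 rises to a double bond. C4-N9 drops to a single bond. No bond between heavy atoms joins the two molecules, and two molecules leave the step as two.

New on one side is the ketone `COC[C:5](C)=[O:3]`, whose C5 bears the double-bonded O3 and is no stereocentre. New on the other is the secondary amine `C[CH2:4][NH:9]C`, whose C4 bears two hydrogens and whose N9 bears the former H3.

B3LYP-D3(BJ)/def2-SVP for energies, geometries and harmonic frequencies alike, ideal gases at 298.15 K and 1 atm each; in this class two molecules meet at the saddle point, and barriers count from the separated molecules.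

Added here are the changes in zero-point energy and thermal enthalpy and the entropy term, which is minus the temperature times the change in entropy.

In electronic energy 20.3 kcal/mol, in free energy 30.4 kcal/mol: this reaction's correction comes to +10.1 kcal/mol.

Two molecules become one unit at the saddle point, so free motion turns into vibration: the entropy term alone comes to +12.6 kcal/mol.

76 reactions of the class are counted: their median correction is +10.6 kcal/mol, and four of five run from +10.0 kcal/mol to +12.3 kcal/mol; here it lies inside that range.

For a further reaction of the class: its electronic barrier plus 10.6 kcal/mol, margin 1.7 kcal/mol: enough in at least four of five counted reactions.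

Here: 30.9 kcal/mol by the sum, 30.4 kcal/mol by the calculation: 0.5 kcal/mol apart, inside the margin. This step's electronic barrier is better taken from ωB97M-V/def2-TZVP, which on the same geometries gives 30.7 kcal/mol.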